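Which atoms of this ketene and this alkyne end up bonded to each other, and what can I carry over to a further step of the same kind?

Start with the groups on the reacting atoms, in the reaction as drawn: `O=[C:8]=[C:3](OC(F)(F)F)OC(F)(F)F.FC(F)(F)[C:6]#[CH:4]>>O=[C:8]1[C:3](OC(F)(F)F)(OC(F)(F)F)[C:6](C(F)(F)F)=[CH:4]1`. The step drawn here, read from left to right, is a [2+2] cycloaddition of a ketene with an alkyne to a cyclobutenone.

On the left stands the ketene, a chain of three atoms: the oxygen, C8 and C3, joined by two double bonds. C8 carries nothing beyond those two double bonds, and C3 carries two trifluoromethoxy groups, each attached through its oxygen. Its partner is a terminal alkyne, with C6 and C4 joined by a triple bond. C6 bears a trifluoromethyl group, attached through that group's carbon, and C4 bears a hydrogen.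

Now pair up the atoms. C3, the carbon with the two trifluoromethoxy groups, joins C6, the carbon with the trifluoromethyl group: C3-C6 is a new bond. C8 joins C4, the carbon with the hydrogen: C8-C4 is a new bond as well. Two bonds form, and no pair of atoms loses its bond altogether. C3-C8 drops to a single bond. C4-C6 drops to a double bond.

On the right stands one molecule, with a four-membered ring of C8, C3, C6 and C4. C8 is the ring's carbonyl carbon, bonded to its oxygen by a double bond and to C3 and C4 by single bonds. C3 lies between C8 and C6 and has four single bonds, two of them to ring carbons and two to oxygens.

The comparison is of electronic energies in the gas phase; the two levels differ in how the energy is computed, not in the structures: the geometries are those of B3LYP-D3(BJ)/def2-SVP; each reaction energy is taken between the separate, relaxed molecules of the two sides. The reaction energy of this step is -60.6 kcal/mol at B3LYP-D3(BJ)/def2-SVP, -51.6 kcal/mol at B3LYP-D3(BJ)/def2-TZVP: a shift of +9.0 kcal/mol. Within the class, over 108 counted steps, the shift has a median of +7.3 kcal/mol, eight of ten from +6.0 kcal/mol to +9.0 kcal/mol; this step is among those counted and lies at the upper end of that span. With a further step of this class in hand, add 7.3 kcal/mol to the value at B3LYP-D3(BJ)/def2-SVP, and the result estimates that step's reaction energy at B3LYP-D3(BJ)/def2-TZVP; 1.7 kcal/mol is the margin, that span's farthest reach from its median; such a margin covers the move from one level to the other and says nothing of the error left at the second. On this step: -60.6 kcal/mol plus 7.3 kcal/mol gives -53.3 kcal/mol, against -51.6 kcal/mol at B3LYP-D3(BJ)/def2-TZVP, a gap of 1.7 kcal/mol, inside the margin; if the 7.3 kcal/mol is left out, the gap comes to 9.0 kcal/mol.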